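How high a barrier faces the tertiary alcohol in this step? Here is the reaction as drawn: `C(n1ncc(-c2n[nH]c3c2c(ncc3)OC2CCOCC2)c1)C(C)(C)[OH:3].C1CN(c2cc[n+:4](cc2)[C:6](C(C)C)=O)CC1.[C:8](C)(=O)[O-:7]>>CC([C:6](=O)[O:3]C(C)(Cn1ncc(c1)-c1n[nH]c2c1c(ncc2)OC1CCOCC1)C)C.[C:8](=O)([OH:7])C.c1c[n:4]ccc1N1CCCC1`. The step is an acyl transfer from an acyl pyridinium ion to an alcohol, with a carboxylate taking the proton.

Look at the alcohol first. O3 carries H3 and sits on a carbon that bears two methyl groups and a methylene group. That methylene group links the alcohol carbon to a five-membered ring with two nitrogen atoms, and further rings hang on that ring. In the isobutyryl pyrrolidinopyridinium, C6 is the carbonyl carbon. It carries an isopropyl group and is bonded to N4, the ring nitrogen with the formal positive charge. The pyrrolidine ring stands on the ring carbon across from that nitrogen. In the acetate, O7 bears the formal negative charge and is bonded to C8.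

What has to change can be read from the two sides of the drawing. O3-C6 forms and C6-N4 breaks, so the acyl group sits on O3 in the product and N4 is a neutral ring nitrogen. O3-H3 breaks and H3-O7 forms, so the former H3 sits on O7 in the product, and the acetate has become acetic acid.

That leaves open questions. How long are these bonds at the saddle point? Where does H3 stand between O3 and O7 there? And how much bond is left in each?

The breaking bonds show C6-N4 of length 1.46 Å at the reactant end of the path and O3-H3 measuring 1.00 Å in the path's first minimum. The saddle point shows lengths of 1.90 Å for O3-C6 and 1.17 Å for H3-O7 and 1.54 Å for C6-N4 and 1.25 Å for O3-H3. The bonds that form show an O3-C6 separation of 1.36 Å at the path's end and H3-O7 measuring 0.98 Å in the path's last minimum.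

Here GFN2-xTB yielded the Wiberg bond orders. Around C6, the calculation gives a bond order of 0.39 for O3-C6 in the transition state and a bond order of 0.81 for C6-N4. Around H3, the optimised structure has a bond order of 0.35 for O3-H3 and a bond order of 0.48 for H3-O7. Within the acetate, the same structure has a bond order of 1.29 for C8-O7.

Now the energies: gas-phase electronic energy is meant, measured from the reactant-side minimum; at the start of the path the molecules form one complex. A neural network potential named OrbMol v2 supplied both geometries and energies. The potential imitates ωB97M-V/def2-TZVPD. A small network taught on related steps at the potential's target DFT level corrected the electronic energies. The tertiary alcohol faces a barrier that comes to 10.2 kcal/mol. For the whole step, the calculation gives a reaction energy of -22.0 kcal/mol from the first minimum to the last, where the products stay together as one complex. The start is one located arrangement of the partners, in one conformer, which need not be the lowest. Zero-point energy is left out of the electronic energies, and a hydrogen moves in this step. At the end of this path the pyridine has left the carbon; a shallow tetrahedral adduct on the way is not ruled out at the reference level.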